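`[CoH:3]<-1(<-[C-]#[O+])(<-[C-:4]#[O+])(<-[CH:5](Cc2c(nc3n(cc(n3)C(=O)c3ccccc3)c2C)OC)=[CH2:1]1)<-[C-]#[O+]`

Next to the metal sit a hydrogen, H3, the alkene C5-C1 held side-on, and carbonyl ligands, one of them tagged C4, all on the cobalt Co3. Here is the step: `[CoH:3]<-1(<-[C-]#[O+])(<-[C-:4]#[O+])(<-[CH:5](Cc2c(nc3n(cc(n3)C(=O)c3ccccc3)c2C)OC)=[CH2:1]1)<-[C-]#[O+]>>[Co:3](<-[C-]#[O+])(<-[C-]#[O+])(<-[C-:4]#[O+])[CH2:1][CH2:5]Cc1c(OC)nc2nc(cn2c1C)C(=O)c1ccccc1`. The drawing shows an insertion of an alkene into a cobalt-hydrogen bond that gives the linear alkyl. In the starting complex Co3 bears three carbon monoxide ligands. C1 is the terminal methylene of the alkene, and C5 holds one hydrogen and a methylene group. That methylene leads away to an imidazole ring fused to a pyrimidine ring. The fused system carries a methoxy group, a methyl group and a benzoyl group, and all of these stand apart from the metal in the drawing. The end drawing has C1 bonded to Co3 as an alkyl carbon, and the carbonyl ligands stay on the metal. C5-H3 forms, and Co3-H3 and Co3-C5 pass into an agostic contact. Behind both geometries and energies stands a neural network potential named OrbMol v2; OrbMol v2 imitates ωB97M-V/def2-TZVPD, and a small network trained at this level on similar steps corrected both geometries and energies.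

The drawing leaves several matters open. How does the alkene sit at the start? The alkene starts lined up with the bond from Co3 to H3. Where does C4 stand relative to H3? On Co3, C4 starts opposite H3, and at the end it stands beside H3. Does anything still tie H3 to the metal at the end? At the end H3 and C5 are held by Co3 in an agostic contact, which the drawing does not show. What spin state do the points carry? All three points were calculated as singlets. How many arrangements of the ligands are on hand? One arrangement of the ligands was computed. Did the benzoyl ketone get a turn? No other reactive group of the molecule was tested. This is a single step of the cycle, from a complex treated as already formed.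

Now the shape, starting with the hydrogen on its way to C5. C5-H3 is 1.66 Å at the saddle and 1.17 Å in the second minimum. The contacts to the metal come next. At the saddle point Co3-H3 comes to 1.49 Å; it is 1.48 Å in the first minimum and 1.75 Å in the second minimum. At the saddle point Co3-C5 is 2.15 Å; it is 2.23 Å in the first minimum and 2.23 Å in the second minimum. Co3-C1 is 2.08 Å at the saddle and 1.96 Å in the second minimum. The carbon frame of the alkene tells its own part. C5-C1 runs from 1.36 Å through 1.40 Å in the transition state to 1.50 Å. The angles at the saddle point complete the shape. The angle Co3-H3-C5 measures 85° at the saddle point, and at the transition state the angle C1-Co3-H3 comes to 89°.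

Last come the energies. Barriers count from the first minimum, in gas-phase electronic energy. The step takes a climb of 1.2 kcal/mol to the saddle point. One initial conformer stands behind the barrier. The second minimum sits 7.7 kcal/mol below the first. From there the alkyl complex faces an activation barrier of 8.9 kcal/mol for the way back. Two cautions go with these figures. In one direction, forward or back, the barrier lies near the method's error. The electronic energies contain no zero-point energy, and a hydrogen moves in this step.

The drawing fixed which carbon ends on cobalt, and the calculation did not choose it.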